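A student asks: when this diene meets this alkyne, which way round can the two join, and what does the calculation say about each way?

Let us begin with what the drawings show. The diene is `C/[CH:7]=[CH:3]/[CH:2]=[CH:1]/CO`. Its end carbon C7 carries a methyl group, its other end carbon C1 carries a hydroxymethyl group, and the inner carbons C3 and C2 each carry a hydrogen atom. The alkyne is `N#C[C:5]#[CH:6]`. C5 carries the cyano group and C6 carries a hydrogen atom. Each alkyne carbon has to bond to one end of the diene, so there are two ways to pair them.

Path 1 joins C7 to C6 and C1 to C5, and its product is `C[C@@H:7]1[CH:3]=[CH:2][C@H:1](CO)[C:5](C#N)=[CH:6]1`. In that product the cyano group stands on the ring carbon next to the one bearing the hydroxymethyl group. Path 2 swaps the pairing, with C7-C5 and C1-C6 as the new bonds, and its product is `C[C@@H:7]1[CH:3]=[CH:2][C@H:1](CO)[CH:6]=[C:5]1C#N`. There the cyano group stands on the ring carbon next to the one bearing the methyl group. The remaining changes are common to both paths: C3-C2 rises to a double bond, while C7-C3 and C2-C1 each drop to a single bond. The bond between the alkyne carbons goes from triple to double. On each path the reacting atoms form a ring of six atoms at the transition state.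

What would one expect from the structures alone? The forecaster reasoned that the two diene ends would be nearly equivalent, each with a small group on it. It reasoned that a methyl group would be a slightly better donor than a hydroxymethyl group, and that this should lean toward path 2. The forecaster thought that the hydroxymethyl group beside the cyano carbon would also tell against path 1. Both effects were expected to be weak. The forecaster argued that the gas phase would tip the balance. On path 1 the flexible hydroxyl group could swing toward the nitrile nitrogen or the alkyne and make a contact absent from the separated molecules. On path 2 the hydroxyl group would sit across the ring from the cyano group and gain nothing. The forecaster expected that this contact would outweigh the penalty and that path 1 would have the lower barrier. The forecaster guessed a size for the gap as well.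

What follows is electronic energy at ωB97M-V/def2-TZVP on geometries from B3LYP-D3(BJ)/def2-SVP in the gas phase wherever nothing else is named, with each barrier counted from the separated molecules. As for the order of the two barriers, the blind forecast that path 1 would have the lower barrier holds: the barrier in electronic energy above the separated molecules at ωB97M-V/def2-TZVP//B3LYP-D3(BJ)/def2-SVP in the gas phase on path 2, 18.3 kcal/mol, is higher than that on path 1, 17.0 kcal/mol. The blind forecast of 1.0 kcal/mol for the gap by which path 1 would lie below the other, both barriers taken in electronic energy above the separated molecules at ωB97M-V/def2-TZVP//B3LYP-D3(BJ)/def2-SVP in the gas phase, came out 0.3 kcal/mol too small, which counts as a hit.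

Across the fork, path 1 is favoured over path 2, of the paths computed, and the barrier in electronic energy above the separated molecules at ωB97M-V/def2-TZVP//B3LYP-D3(BJ)/def2-SVP in the gas phase of path 1 lies 1.3 kcal/mol below that of path 2.

How far has each new bond come at its transition state? For this question and the next, bond orders are Wiberg bond orders in the IAO basis and charges are IAO charges, at B3LYP-D3(BJ)/def2-SVP. On path 1, C7-C6 has covered 38% of the way to its product bond order at the transition state of path 1, while C1-C5 has covered 18% of the way to its product bond order. Put as a plain fact, C7-C6 is further along than C1-C5 at the transition state of path 1. On path 2, C7-C5 has covered 18% of the way to its product bond order at the transition state of path 2, while C1-C6 has covered 42% of the way to its product bond order. The matching fact here is that C1-C6 is further along than C7-C5 at the transition state of path 2. For the fork as a whole, the transition state is early in both paths.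

Now the charges, atom by atom. At the carbon that carries the hydroxymethyl group, the charge on C1 at the transition state of path 1, -0.09 e, is more positive than that at the transition state of path 2, -0.12 e. The alkyne carbons on path 1 carry -0.13 e on C6 at the transition state of path 1 and -0.11 e on C5. Those on path 2 carry -0.14 e on C6 at the transition state of path 2 and -0.10 e on C5.

Do the two products differ in energy? The reaction energy in electronic energy between the separate, relaxed molecules of the two sides at ωB97M-V/def2-TZVP//B3LYP-D3(BJ)/def2-SVP in the gas phase on path 2, -66.9 kcal/mol, and that on path 1, -67.0 kcal/mol, are about the same.

Last, a second look at the two barriers: the barrier in electronic energy above the separated molecules at B3LYP-D3(BJ)/def2-SVP in the gas phase on path 2, 10.3 kcal/mol, and that on path 1, 9.8 kcal/mol, are about the same.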